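Groups on the reacting atoms, read off `C/[C:6](=[CH:2]/[C:3](c1ccoc1)=[O:1])[O:9][CH:7]=O>>C[C:6](/[CH:2]=[C:3](/c1ccoc1)[O:1][CH:7]=O)=[O:9]`: a methyl group on C6, a furan ring on C3, one hydrogen on C2, one hydrogen on C7. The step drawn here, read from left to right, is a 1,5-shift of an acyl group between the two oxygens of an enol ester of a 1,3-dicarbonyl compound. In `C/[C:6](=[CH:2]/[C:3](=[O:1])c1ccoc1)[O:9][CH:7]=O` C3 is a ketone carbon: it has a double bond to O1, the furan ring directly on it, and a single bond to C2. The ring is attached through a carbon that is not bonded to the ring oxygen. C2 stands between the two oxygen-bearing carbons and has a double bond to C6. C6 has its methyl group and a single bond to O9, and O9 has a second single bond to C7. C7 is the carbon of a formyl group: besides O9 it bears its hydrogen and a doubly bound oxygen with no label, and neither of those two is touched in this step. O1 has no bond to C7 in the reactant. The acyl group changes oxygen through two bonds: O1-C7 forms and O9-C7 breaks. Four other bonds change order in the same step: C3-C2 rises to a double bond, C6-O9 rises to a double bond, O1-C3 drops to a single bond and C2-C6 drops to a single bond. No carbon-carbon bond forms or breaks, so the chain C3, C2, C6 stays connected, and no bond of the furan ring or the methyl group changes. What is new in `C[C:6](=[O:9])/[CH:2]=[C:3](\[O:1][CH:7]=O)c1ccoc1`: C6 is now a ketone carbon bearing the methyl group, with O9 as its carbonyl oxygen, and O1, still on C3 beside the furan ring, now carries the formyl group. B3LYP-D3(BJ)/def2-SVP, gas phase, for energies, geometries and harmonic frequencies alike; in this class one molecule passes through the saddle point, and both barriers count from the reactant at its lowest located minimum. Zero-point energy is what a molecule's vibrations keep at absolute zero; a barrier takes in its change from starting point to saddle point. The barrier goes from 10.4 kcal/mol in electronic energy to 10.1 kcal/mol with zero-point energy: by -0.3 kcal/mol. In the 213 reactions counted for this class the median correction is -0.5 kcal/mol, four in five from -0.9 kcal/mol to -0.3 kcal/mol. What to try on a further reaction of the class: take off 0.5 kcal/mol, allow a margin of 0.4 kcal/mol; at least four cases in five stayed inside that. Here: 10.4 kcal/mol less 0.5 kcal/mol leaves 9.9 kcal/mol, against 10.1 kcal/mol computed: 0.2 kcal/mol apart, inside the margin.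

How often such an estimate holds was counted on some computed cases of the class; for further cases it may hold less often.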